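`C/[N+:8]([CH2-:9])=[CH:4]/[C:3](C)=O.C[Se][CH:5]=[CH2:6]>>C[Se][C@@H:5]1[CH2:9][N:8](C)[C@@H:4]([C:3](C)=O)[CH2:6]1`

`C/[N+:8]([CH2-:9])=[CH:4]/C.C[Se][CH:5]=[CH2:6]>>C[Se][C@@H:5]1[CH2:9][N:8](C)[C@@H:4](C)[CH2:6]1`

The two reactions shown share their class: either one, taken from left to right as drawn, is a 1,3-dipolar cycloaddition of an azomethine ylide to an alkene.

The single change between the two structures is the group on C4: an acetyl group, bonded through its carbonyl carbon C3, in the acetyl member, and a methyl group in the methyl member. The left-hand side of each reaction holds two molecules, the azomethine ylide and an alkene with a methylseleno group on C5. In the ylide, C4 is double-bonded to N8, which bears a methyl group and a formal positive charge, and N8 is also bonded to C9, a methylene end with a formal negative charge. The right-hand side of each reaction is one neutral molecule, built on a saturated five-membered ring of N8, C9, C5, C6 and C4. Two bonds form in both reactions, C4-C6 and C9-C5. C6-C5 drops to a single bond, and C4-N8 drops to a single bond, and with them the two reacting double bonds of the left-hand side are gone. The formal charges on N8 and C9 are gone as well. On the left-hand side, the changed group stands directly on C4, an atom whose bonds change. On the right-hand side, it stands on that same atom, now a ring carbon between N8 and C6.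

What is compared throughout is the reaction energy at B3LYP-D3(BJ)/def2-SVP in the gas phase; lower means further towards the negative; at 1.0 kcal/mol or less apart, two reaction energies are too close to call; a reaction energy is, for both members, the difference between the separate, relaxed molecules of the two sides, left-hand side subtracted from right-hand side; the structures of reactants and products were optimised once, at B3LYP-D3(BJ)/def2-SVP, and their harmonic frequencies come from that level too; free energy is meant at 298.15 K, with each molecule as an ideal gas at 1 atm; two molecules end as one in both reactions: translation and rotation are given up for vibration, a loss of entropy that the free energy counts and the electronic energy does not.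

Taken in electronic energy, the reaction energy is -49.8 kcal/mol in the acetyl member's case and -65.8 kcal/mol in the methyl member's, so that the methyl member lies 16.0 kcal/mol lower.

The reaction energies in free energy are -32.9 kcal/mol (the acetyl member) and -47.0 kcal/mol (the methyl member): a difference of 14.1 kcal/mol, and the methyl member lies lower.

On paper, the methyl member's reaction forwards and the acetyl member's backwards add up to an exchange, whose energy is the methyl member's reaction energy less the acetyl member's.

The step from electronic energy to free energy changes the reaction energy of the acetyl member by +16.9 kcal/mol and that of the methyl member by +18.8 kcal/mol; the difference was -16.0 kcal/mol and becomes -14.1 kcal/mol: a change of 1.9 kcal/mol.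

Within the class (381 counted pairs from 354 reactions), the median shift of a reaction energy is 18.6 kcal/mol in size, the median change of a difference 0.5 kcal/mol; eight in ten differences change by 1.0 kcal/mol or less; a lower member can be named in electronic energy in 298 pairs: in free energy the same member is lower in 278, the other in none, and the call is too close in 20; that count includes this pair.

If the pair is a new one of this class, the difference in free energy can be put equal to the one in electronic energy, a rule that is off by 1.0 kcal/mol or less eight times out of ten; the lower member stays the lower in 278 of 298 pairs that can be ranked; one reaction energy alone shifts by 18.6 kcal/mol in the median, at least double the 0.5 kcal/mol of a difference; whether the harmonic treatment is right in itself, these counts do not say.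

Carried over unchanged, this pair's difference would be off by 1.9 kcal/mol, outside the 1.0 kcal/mol allowed; the ranking is the same both times: the methyl member lies lower in electronic energy and in free energy.

How often such an estimate holds was counted on some computed cases of the class; for further cases it may hold less often.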